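`[CH3:8][OH:7].C[C:9](CCC#N)=[O:5]`

Let us start at the one position that changes. Every ketone on the board has a methyl group on C9 and, on the other side of C9, a methylene carbon, and on that methylene sits the group we vary: cyanomethyl in `CC(=O)CCC#N`, tert-butoxy in `CC(=O)COC(C)(C)C`, trifluoromethyl in `CC(=O)CC(F)(F)F`, isopropoxy in `CC(=O)COC(C)C` and dimethoxymethyl in `COC(CC(C)=O)OC`. The other reactant never varies; it is `CO` each time.

We write one member out in full, with its labels: `[CH3:8][OH:7].C[C:9](CCC#N)=[O:5]>>[CH2:8]=[O:7].C[C@H:9](CCC#N)[OH:5]`. Reading along the labels, we see two hydrogens change owners. H8 starts on C8 of the methanol and ends on C9 of the ketone, while H7 starts on O7 and ends on O5. So two bonds form, H8-C9 and H7-O5, and two break, H8-C8 and O7-H7. The methanol gives up one hydrogen from its carbon and one from its oxygen, and the carbon-oxygen double bond of the ketone takes up both, one at each end. C8-O7 rises to a double bond, and what leaves is `C=O`. C9-O5 drops to a single bond, and the ketone becomes the alcohol, here `C[C@@H](O)CCC#N`. The other four alcohols are drawn in just the same way: `C[C@H](O)COC(C)(C)C`, `C[C@H](O)CC(F)(F)F`, `CC(C)OC[C@H](C)O` and `COC(C[C@@H](C)O)OC`.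

Now, what differs, and where does it sit? Six atoms carry the change: H8, H7, C8, O7, C9 and O5. The varied group contains none of them. Its nearest atom stands two bonds away from C9. As drawn, the five groups fall into two sets. In tert-butoxy and isopropoxy the group is joined to the methylene through an oxygen, and that oxygen carries a carbon with three or with two methyl groups. In cyanomethyl, trifluoromethyl and dimethoxymethyl the group is joined through a carbon, and that carbon carries a cyano group, three fluorines or two methoxy groups.

So we have two questions on the board. How high is the barrier in each member, and do the two sets part from one another? And which other quantity moves from member to member along with that barrier? We take the energies now. Barriers are counted from the separated molecules; unless something else is named they are given in electronic energy, in the gas phase, at ωB97M-V/def2-TZVP//B3LYP-D3(BJ)/def2-SVP.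

We begin by setting one member of each set side by side: the barrier in electronic energy above the separated molecules at ωB97M-V/def2-TZVP//B3LYP-D3(BJ)/def2-SVP in the gas phase for the cyanomethyl member, 32.6 kcal/mol, is higher than that for the tert-butoxy member, 31.0 kcal/mol. A second such pair comes next: the barrier in electronic energy above the separated molecules at ωB97M-V/def2-TZVP//B3LYP-D3(BJ)/def2-SVP in the gas phase for the isopropoxy member, 31.2 kcal/mol, and that for the dimethoxymethyl member, 31.6 kcal/mol, are about the same. The fifth barrier is a barrier of 32.1 kcal/mol in electronic energy above the separated molecules at ωB97M-V/def2-TZVP//B3LYP-D3(BJ)/def2-SVP in the gas phase for the trifluoromethyl member. The five barriers span a range of 1.6 kcal/mol between the lowest and the highest value of the barrier in electronic energy above the separated molecules at ωB97M-V/def2-TZVP//B3LYP-D3(BJ)/def2-SVP in the gas phase in the series.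

Let us go through the other quantities one at a time, and the reaction energy is the natural place to start. How far do the two products lie from the two reactants? In the oxygen-joined set the calculation has a reaction energy of 5.4 kcal/mol in electronic energy between the separate, relaxed molecules of the two sides at ωB97M-V/def2-TZVP//B3LYP-D3(BJ)/def2-SVP in the gas phase for the isopropoxy member. Its partner in that set comes to a reaction energy of 6.1 kcal/mol in electronic energy between the separate, relaxed molecules of the two sides at ωB97M-V/def2-TZVP//B3LYP-D3(BJ)/def2-SVP in the gas phase for the tert-butoxy member. Among the carbon-joined groups we find a reaction energy of 6.8 kcal/mol in electronic energy between the separate, relaxed molecules of the two sides at ωB97M-V/def2-TZVP//B3LYP-D3(BJ)/def2-SVP in the gas phase for the trifluoromethyl member. The remaining two stand at a reaction energy of 7.7 kcal/mol in electronic energy between the separate, relaxed molecules of the two sides at ωB97M-V/def2-TZVP//B3LYP-D3(BJ)/def2-SVP in the gas phase for the cyanomethyl member and a reaction energy of 7.7 kcal/mol in electronic energy between the separate, relaxed molecules of the two sides at ωB97M-V/def2-TZVP//B3LYP-D3(BJ)/def2-SVP in the gas phase for the dimethoxymethyl member.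

Next, a length. How far does H7 sit from O5 at the transition state? The optimised structures have an H7-O5 distance of 1.15 Å at the transition state of the tert-butoxy member, an H7-O5 distance of 1.15 Å at the transition state of the isopropoxy member and an H7-O5 distance of 1.16 Å at the transition state of the dimethoxymethyl member. Beside these stand an H7-O5 distance of 1.17 Å at the transition state of the trifluoromethyl member and an H7-O5 distance of 1.19 Å at the transition state of the cyanomethyl member.

For charges and for the progress of the bonds we need our terms on the board. By bond order is meant the Wiberg bond order in the IAO basis, by charge the IAO charge, at B3LYP-D3(BJ)/def2-SVP. Now take the hydrogen that goes from carbon to carbon. What charge does it carry, member by member? We read 0.08 e on H8 at the transition state of the cyanomethyl member, 0.09 e on H8 at the transition state of the trifluoromethyl member and 0.09 e on H8 at the transition state of the dimethoxymethyl member. The oxygen-joined pair then has 0.10 e on H8 at the transition state of the tert-butoxy member and 0.10 e on H8 at the transition state of the isopropoxy member.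

And how evenly do the bonds change? Here the computed values are a synchronicity of 0.96 at the transition state of the tert-butoxy member, a synchronicity of 0.97 at the transition state of the isopropoxy member and a synchronicity of 0.97 at the transition state of the dimethoxymethyl member. Next to them we put a synchronicity of 0.98 at the transition state of the trifluoromethyl member and a synchronicity of 0.99 at the transition state of the cyanomethyl member.

Where on the path do the members stand? The transition state is central in all five members. Taking one member from each set, on average the four forming and breaking bonds stand at 51% of their change in bond order at the transition state of the cyanomethyl member, and on average the four forming and breaking bonds stand at 51% of their change in bond order at the transition state of the tert-butoxy member.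

That leaves the bonds themselves, and what is particular to each member. At the transition state of the cyanomethyl member, H8-C9, H7-O5, H8-C8 and O7-H7 are about equally far along, and H8-C9, H7-O5, H8-C8 and O7-H7 are about equally far along at the transition state of the trifluoromethyl member. For the remaining three we take each hydrogen's own pair of bonds in turn. In the oxygen-joined set, H7-O5 and O7-H7 are about equally far along at the transition state of the isopropoxy member, and at the transition state of the isopropoxy member, H8-C8 and H8-C9 are about equally far along. Its partner gives H7-O5 and O7-H7 are about equally far along at the transition state of the tert-butoxy member, and H8-C8 and H8-C9 are about equally far along at the transition state of the tert-butoxy member. Back in the carbon-joined set, at the transition state of the dimethoxymethyl member, H7-O5 and O7-H7 are about equally far along, and at the transition state of the dimethoxymethyl member, H8-C8 and H8-C9 are about equally far along.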